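The forecaster's first thought on seeing the structures went to the step as drawn. The step is `c1ccc([N+:3](=[CH2:9])[O-:5])cc1.CNC(=O)[CH:6]=[CH2:4]>>CNC(=O)[C@@H:6]1[CH2:9][N:3](c2ccccc2)[O:5][CH2:4]1`. The step drawn here, read from left to right, is a 1,3-dipolar cycloaddition of a nitrone to an alkene. Partner A is `[CH2:9]=[N+:3]([O-:5])c1ccccc1`, which bears N3, O5 and C9, and partner B is `[CH2:4]=[CH:6]C(=O)NC`, which bears C4 and C6. In partner A, C9 and O5 stand at the two ends of the nitrone unit, with N3 between them. N3 carries a formal positive charge and O5 a formal negative charge, C9 is a methylene end, and a phenyl group sits on N3. In partner B, C6 bears the methylcarbamoyl group, and C4 is the methylene end of the double bond. The product is a five-membered ring. Its members run from C9 through N3, O5 and C4 to C6. Two bonds form, C9-C6 and O5-C4. C9-N3 drops to a single bond, and C6-C4 drops to a single bond as well. The charges on N3 and O5 are gone from the drawn product.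

The forecaster reasoned that the bare carbon end of the nitrone would keep the dipole compact and reactive. It thought that the phenyl group on N3 would draw electron density from the dipole and temper its nucleophilicity a little. The amide was thought to withdraw electron density from the alkene. That would make the alkene the electron-poor partner, and the main orbital interaction should then run from the dipole into the alkene. The forecaster assumed that the amide on C6 would also give back part of its electronic help at the carbon under attack. It argued that the amide carbonyl would polarize the alkene. The two forming bonds should then develop unevenly, with C9-C6 the more advanced one and O5-C4 lagging somewhat behind. Two pi bonds would become two sigma bonds, so the forecaster expected a strongly exothermic step. The forecaster reasoned that such a step would reach its saddle point early. Both forming bonds should still be long at that point. The forecaster concluded with one figure for the barrier and one length for each forming bond.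

For the energies that come now, unless the sentence names something else, read every energy as electronic energy at ωB97X-D/def2-TZVP on geometries from B3LYP-D3(BJ)/def2-SVP in the gas phase and every barrier as measured from the separated molecules. The energy of the whole ring closure is the natural starting point. The calculation places the two sides at a -36.2 kcal/mol reaction energy at ωB97X-D/def2-TZVP//B3LYP-D3(BJ)/def2-SVP in the gas phase, in electronic energy, between the separate, relaxed molecules of the two sides. How high does the path climb on the way there? The climb comes out as an 8.7 kcal/mol barrier at ωB97X-D/def2-TZVP//B3LYP-D3(BJ)/def2-SVP in the gas phase, in electronic energy, above the separated molecules. The blind forecast of 13.0 kcal/mol for the barrier in electronic energy above the separated molecules at ωB97X-D/def2-TZVP//B3LYP-D3(BJ)/def2-SVP in the gas phase proved 4.3 kcal/mol too high.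

The optimised saddle point has the exo shape and the s-trans form of the carbonyl group on C6. The next question concerns the distances between the atoms that join. The new carbon-carbon bond of the product stands at a C9-C6 distance of 1.55 Å at the product end of the path, and the saddle point shows a C9-C6 distance of 2.23 Å at the transition state. The forecast of 2.20 Å for C9-C6 proved 0.03 Å too short, which counts as a hit. At the oxygen end of the dipole, the product has an O5-C4 distance of 1.43 Å at the product end of the path, and the saddle point has an O5-C4 distance of 2.08 Å at the transition state. For that bond, the forecast of 2.28 Å for O5-C4 proved 0.20 Å too long.

Each partner must change its shape to reach this geometry, and that change has its price. The electronic distortion energy of partner B at B3LYP-D3(BJ)/def2-SVP in the gas phase, 8.5 kcal/mol, is smaller than that of partner A, 11.4 kcal/mol. The two partners then meet with an electronic interaction energy of -18.4 kcal/mol between the two distorted partners at the transition state at B3LYP-D3(BJ)/def2-SVP in the gas phase.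

There remains the question of where on the path the saddle point stands. For the bonds, bond orders are Wiberg bond orders in the IAO basis and charges are IAO charges, at B3LYP-D3(BJ)/def2-SVP. The bond order of C9-C6 at the transition state, 0.36, and that of O5-C4, 0.36, are about the same. The forecast that C9-C6 would be the more advanced bond does not hold by this measure. The two drawn double bonds carry a bond order of 1.36 for C9-N3 at the transition state and a bond order of 1.50 for C6-C4. Taking the new bonds as a pair, on average the two forming bonds stand at 37% of their change in bond order. The blind forecast that the transition state would be early holds: the saddle point is early.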